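`COc1ccccc1C[S@@H+:2][SiH2-:8]>>COc1ccccc1C[S:2][SiH3:8]`

`COc1ccc(C[S@@H+:2][SiH2-:8])cc1>>COc1ccc(C[S:2][SiH3:8])cc1`

As drawn, from left to right, either reaction is a shift of a hydrogen from sulfur to silicon in the Lewis adduct of a silylene with a single thiol molecule, the second half of the insertion into the S-H bond, computed in the gas phase.

Both reactions share one reacting core: a methylene carbon on a benzene ring carries the sulfur atom S2, which bears the hydrogen H2 and is bonded to the silicon atom Si8, itself carrying two further hydrogens. In each drawn reactant, S2 has a formal positive charge and Si8 a formal negative charge, and the molecule as a whole is neutral. In the 2-methoxyphenyl member and the 4-methoxyphenyl member alike, the S2-H2 bond breaks and the Si8-H2 bond forms in the same step. S2 remains attached to Si8 and to the methylene carbon. The one group that is changed is the methoxy group on the ring, and the change is one of position. In the 2-methoxyphenyl member it stands on the ring carbon next to the one bearing the methylene carbon; in the 4-methoxyphenyl member it stands on the ring carbon opposite that one. In both members it sits away from the reacting atoms, with ring atoms and the methylene carbon lying between it and S2. Each product is a neutral molecule without formal charges, in which S2 links the methylene carbon to Si8, and Si8 now carries three hydrogens.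

Both levels use one set of geometries, optimised at B3LYP-D3(BJ)/def2-SVP; the barriers are given in electronic energy, in the gas phase; a barrier means, for both members, the height above the reactant at its lowest located minimum; at 1.0 kcal/mol or less a gap counts as too close to call.

At M06-2X/def2-TZVP the calculation gives 19.8 kcal/mol for the 2-methoxyphenyl member and 19.0 kcal/mol for the 4-methoxyphenyl member; with 0.8 kcal/mol between the two, the barriers are too close to call.

At ωB97M-V/def2-TZVP one finds a barrier of 21.3 kcal/mol for the 2-methoxyphenyl member and of 20.1 kcal/mol for the 4-methoxyphenyl member; the gap is 1.2 kcal/mol, and the lower barrier is the 4-methoxyphenyl member's.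

The barriers move by +1.5 kcal/mol for the 2-methoxyphenyl member and by +1.1 kcal/mol for the 4-methoxyphenyl member between M06-2X/def2-TZVP and ωB97M-V/def2-TZVP; the gap, the 4-methoxyphenyl member's barrier less the 2-methoxyphenyl member's, goes from -0.8 kcal/mol to -1.2 kcal/mol: a move of 0.4 kcal/mol.

Over 123 counted pairs, made of 117 reactions of this class, barriers move by 1.1 kcal/mol in the median, gaps by 0.1 kcal/mol, each taken without its sign; in eight of ten pairs the gap moves by 0.3 kcal/mol at most; taken over the 61 pairs whose gap is called at M06-2X/def2-TZVP: the same order at ωB97M-V/def2-TZVP in 57, the other order in none, too close to call in 4; this pair is one of those counted.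

As for a further pair of this class, the gap at ωB97M-V/def2-TZVP is usually found within 0.3 kcal/mol of the gap at M06-2X/def2-TZVP; a barrier by itself moves by 1.1 kcal/mol in the median, at least twice as far as a gap (0.1 kcal/mol); these numbers are on the change of level alone, not on how true either level is.

The gap of this pair moves by 0.4 kcal/mol, which lies beyond the 0.3 kcal/mol that covers eight cases of ten; at M06-2X/def2-TZVP the two are too close to call; at ωB97M-V/def2-TZVP the 4-methoxyphenyl member has the lower barrier.

How often such an estimate holds was counted on some computed cases of the class; for further cases it may hold less often.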